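Look first for the bond that forms and the bond that breaks in this step: `[Pd+:4](<-[P:5](C(C)(C)C)(C(C)(C)C)c1ccccc1-c1ccccc1)([c:6]1nc2c(nnn2-c2ccccc2)cc1)<-[OH:2][B-:3]([c:1]1ccc(cc1)F)(O)O>>[Pd:4](<-[P:5](c1c(-c2ccccc2)cccc1)(C(C)(C)C)C(C)(C)C)([c:6]1nc2n(nnc2cc1)-c1ccccc1)([c:1]1ccc(F)cc1)<-[OH:2][B:3](O)O`. C1 leaves B3 for Pd4. The step is an aryl transfer from boron to palladium (a transmetalation).

What sits on palladium at the start? You can read three attachments on Pd4: the phosphorus P5, the ring carbon C6 and the oxygen O2, which gives both its electrons to the metal. P5 belongs to biphenylyl di-tert-butylphosphine. C6 belongs to a pyridine ring fused to a triazole ring, and a phenyl group hangs on a nitrogen of that triazole.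

What sits on boron? B3 holds O2, a pair of hydroxyl groups and C1, the ring carbon of a phenyl group with fluorine at its para position. That fluorophenyl group is the traveller. The drawing puts a positive charge on Pd4 and a negative charge on B3, and at the end both charges are gone. Pd4 then holds C1 and C6 together, with P5 and O2 still attached, and B3 keeps its oxygens. The neural network potential OrbMol v2 yielded the geometries and energies.

Now for what the drawing leaves open. Is C1 already in touch with the metal at the start? The drawing leaves it out, but C1 bridges B3 and Pd4 from the start. Only this step of the coupling was computed, starting from the bound boronate.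

How do the atoms around the metal stand? At the transition state the four atoms on Pd4 pair off, C1 across from P5 and O2 across from C6. The angle C6-Pd4-O2 passes from 168° through 168° at the transition state to 170°.

How far has the traveller gone? At the transition state Pd4-C1 comes to 2.14 Å; it is 2.38 Å in the first minimum and 2.03 Å in the second minimum. C1-B3 is 1.64 Å in the first minimum and 2.01 Å in the transition state. The angle Pd4-C1-B3 runs from 86° in the first minimum to 78° in the transition structure.

And what happens to the rest of the frame? B3-O2 is 1.53 Å in the first minimum, 1.46 Å at the transition state and 1.39 Å in the second minimum. The total of the angles between the oxygens at B3 moves from 330° through 342° at the saddle to 360°. Pd4-P5 passes from 2.30 Å in the first minimum to 2.36 Å in the transition structure and to 2.45 Å in the second minimum. The potential approximates ωB97M-V/def2-TZVPD.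

What does the passage cost you? Barriers start from the starting form, in gas-phase electronic energy. You pay a 12.6 kcal/mol barrier. A single initial conformer underlies the barrier.

Where does it leave you? The step ends 1.2 kcal/mol below its start, and the end form faces a barrier of 13.8 kcal/mol for the way back.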